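The question asks how high the barrier of one reaction step stands at three levels of theory, and how far those values lie apart.

The step as drawn is `C=C/[CH:6]=[N+:8](/C)[O-:3].C[C:5]#[C:1]c1ccoc1>>C=C[C@H:6]1[N:8](C)[O:3][C:1](c2ccoc2)=[C:5]1C`. On the left-hand molecule, C6 carries a vinyl group and a hydrogen and is doubly bonded to N8, which carries a methyl group, the positive formal charge and O3 with its negative formal charge. On the other molecule, C5 and C1 are the two ends of a triple bond: C5 carries a methyl group and C1 a furan ring. Two bonds form, C6-C5 and O3-C1, and the product holds a ring of five atoms: C6, N8, O3, C1 and C5. C6-N8 drops to a single bond, and C5-C1, drawn triple on the left, is drawn double on the right. As drawn, from left to right, this step is a 1,3-dipolar cycloaddition of a nitrone to an alkyne. At the saddle point the reacting atoms form a ring of five atoms.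

The saddle point and the minima on both sides were optimised at B3LYP-D3(BJ)/def2-SVP in the gas phase; B3LYP-D3(BJ)/6-31G(d) and B3LYP/6-31G(d) are single points on those structures. Energies are given in electronic energy at B3LYP-D3(BJ)/def2-SVP in the gas phase and a barrier is counted from the separated molecules, unless something else is named. Which way does the barrier shift at each of the other levels, and by how much? How high is it at each level?

Start with the change of basis set alone: in electronic energy in the gas phase, the change from B3LYP-D3(BJ)/def2-SVP to B3LYP-D3(BJ)/6-31G(d)//B3LYP-D3(BJ)/def2-SVP moves the barrier, counted from the separated molecules, by 0.9 kcal/mol: the two values count as about the same. Then comes the remaining level, where in electronic energy in the gas phase, the change from B3LYP-D3(BJ)/def2-SVP to B3LYP/6-31G(d)//B3LYP-D3(BJ)/def2-SVP raises the barrier, counted from the separated molecules, by 8.5 kcal/mol.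

Now the barriers themselves. The calculation gives the step a barrier that comes to 11.9 kcal/mol above the separated molecules, in electronic energy at B3LYP-D3(BJ)/def2-SVP in the gas phase. Next in the same order stands a barrier that comes to 11.0 kcal/mol above the separated molecules, in electronic energy at B3LYP-D3(BJ)/6-31G(d)//B3LYP-D3(BJ)/def2-SVP in the gas phase. The remaining value is a barrier that comes to 20.4 kcal/mol above the separated molecules, in electronic energy at B3LYP/6-31G(d)//B3LYP-D3(BJ)/def2-SVP in the gas phase.

What separates the two molecules from the ring product in energy? The computed step has a reaction energy that comes to -39.9 kcal/mol between the separate, relaxed molecules of the two sides, in electronic energy at B3LYP-D3(BJ)/def2-SVP in the gas phase. Next stands a reaction energy that comes to -41.8 kcal/mol between the separate, relaxed molecules of the two sides, in electronic energy at B3LYP-D3(BJ)/6-31G(d)//B3LYP-D3(BJ)/def2-SVP in the gas phase. The remaining value is a reaction energy that comes to -33.1 kcal/mol between the separate, relaxed molecules of the two sides, in electronic energy at B3LYP/6-31G(d)//B3LYP-D3(BJ)/def2-SVP in the gas phase.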